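A forecaster facing this step had the drawn structures, the list of bonds that change and the question asked. It had no computed number of any kind: no energy, no distance, no bond order and no charge. The step as drawn is `O=[C:4]([N:2]=[N+:8]=[N-:7])[c:6]1cccc(-c2ccoc2)c1>>[N:7]#[N:8].O=[C:4]=[N:2][c:6]1cccc(-c2ccoc2)c1`. As drawn, from left to right, this step is a Curtius rearrangement.

On the left stands a benzene ring with two substituents in a meta relationship, a furan ring and a carbonyl azide chain. The ring carbon C6 is bonded to the carbonyl carbon C4. C4 also holds the oxygen and N2, N2 is bonded to N8, and N8 is bonded to the terminal N7. On the right stand two molecules: dinitrogen, made of N7 and N8, and an isocyanate in which N2 lies between C4 and C6. Reading across the arrow, one bond forms and two break. C6-N2 is the new bond, while C6-C4 and N2-N8 are lost. C4-N2 rises to a double bond, and N8-N7 ends as the triple bond of dinitrogen. The furan ring carries no changing bond.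

What remained open to the forecaster was how high the barrier would be, how long the changing bonds would be at the transition state and where on the path that point would stand. The forecaster reasoned that the barrier should be that of a single migration with loss of nitrogen. The forecaster pictured C6 bridging C4 and N2 through its pi system, and it thought this would let the aryl group migrate readily. It reasoned that the furyl ring should neither help nor hinder much, since a meta substituent would have little electronic influence on C6. The forecaster expected C6-N2 to stay long at the transition state, since C6 would still be bonded to C4. The forecaster expected N2-N8 to be stretched at that point, and it expected the bond to be still unbroken. The forecaster judged that the expulsion of dinitrogen would give a very large driving force. The forecaster inferred an early transition state, with the new C6-N2 bond still incomplete.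

Energies are given in electronic energy with zero-point energy at M06-2X/def2-TZVP//B3LYP-D3(BJ)/def2-SVP in the gas phase, unless something else is named, and a barrier is counted from the reactant at its lowest located minimum. The step as a whole carries a -55.6 kcal/mol reaction energy in electronic energy with zero-point energy between the separate, relaxed molecules of the two sides at M06-2X/def2-TZVP//B3LYP-D3(BJ)/def2-SVP in the gas phase. The climb to the saddle point comes next. The calculation gives a barrier of 32.8 kcal/mol in electronic energy with zero-point energy above the reactant at its lowest located minimum at M06-2X/def2-TZVP//B3LYP-D3(BJ)/def2-SVP in the gas phase. The blind forecast of 27.5 kcal/mol for the barrier in electronic energy with zero-point energy above the reactant at its lowest located minimum at M06-2X/def2-TZVP//B3LYP-D3(BJ)/def2-SVP in the gas phase came out 5.3 kcal/mol too low. Along the reaction coordinate, the path runs in one stage.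

The geometry and the electron distribution at that saddle point come next. By bond order is meant the Wiberg bond order in the IAO basis, by charge the IAO charge, at B3LYP-D3(BJ)/def2-SVP. The new bond finishes with C6-N2 measuring 1.39 Å at the product end of the path, and the saddle point has C6-N2 measuring 2.12 Å at the transition state. The forecast of 1.95 Å for C6-N2 came out 0.17 Å too short. The bond to the departing nitrogen starts with N2-N8 measuring 1.24 Å at the reactant end of the path and stands with N2-N8 measuring 1.77 Å at the transition state at the saddle point. The forecast of 1.55 Å for N2-N8 came out 0.22 Å too short. The bond that the aryl group leaves has C6-C4 measuring 1.49 Å at the reactant end of the path and then C6-C4 measuring 1.56 Å at the transition state. On the inner nitrogen of the azide chain the calculation places a charge of 0.36 e on N8 at the reactant end of the path and a charge of 0.15 e on N8 at the transition state. The nitrogen that receives the aryl group carries a charge of -0.32 e on N2 at the reactant end of the path and a charge of -0.26 e on N2 at the transition state.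

How far has each bond come at the saddle point? The computed structure carries a bond order of 0.18 for C6-N2, a bond order of 0.80 for C6-C4 and a bond order of 0.52 for N2-N8. Beside them stand a bond order of 1.41 for C4-N2 and a bond order of 2.85 for N8-N7. N2-N8 has covered 65% of the way to its product bond order, while C6-N2 has covered 16% of the way to its product bond order. C6-C4 has covered 22% of the way to its product bond order. Along the path C6-N2 lags behind N2-N8, and along the path N2-N8 changes before C6-C4. The three forming and breaking bonds have made 34% of their change in bond order on average at the transition state. The position of the saddle point on the path: the blind forecast that the transition state would be early holds: the transition state is early.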